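`CN1[CH2:3][C:1](c2ccc(F)cc2)=[C:8](C)[CH2:7]1>>Cn1[cH:3][c:1](-c2ccc(F)cc2)[c:8](C)[cH:7]1.[H][H]`

`CN1[CH2:3][C:1](c2ccc([N+](=O)[O-])cc2)=[C:8](C)[CH2:7]1>>Cn1[cH:3][c:1](-c2ccc([N+](=O)[O-])cc2)[c:8](C)[cH:7]1.[H][H]`

The two reactions shown share their class: either one, taken from left to right as drawn, is a loss of dihydrogen from a five-membered ring (a 1,4-elimination across the ring).

The single change between the two structures is the group on C1: the 4-fluorophenyl member carries a 4-fluorophenyl group at that atom, and the 4-nitrophenyl member a 4-nitrophenyl group. The fluorine atom or the nitro group stands on the benzene-ring carbon opposite the one bonded to C1. The left-hand side of each reaction holds one molecule, a five-membered ring of one nitrogen atom and four carbon atoms. Read round from the nitrogen, which bears a methyl group, the ring carbons are C3, C1, C8 and C7. C3 and C7 are methylene carbons, and the ring's double bond joins C1 and C8, with a methyl group on C8. The right-hand side of each reaction holds two molecules, a pyrrole and dihydrogen. In both members, H3-H7 is the new bond, while H3-C3 and C7-H7 are lost. C3-C1 and C8-C7 each rise to a double bond, and C1-C8 drops to a single bond. On both sides the changed group sits directly on C1, an atom whose bonds change. That places it next to C3 and C8, and two bonds from C7.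

Neither the kind of energy nor the level changes: each number is an electronic reaction energy at B3LYP-D3(BJ)/def2-SVP; the four numbers rest on the structures optimised in the gas phase; one definition serves both members: right-hand side less left-hand side, taken between the separate, relaxed molecules of the two sides; two reaction energies within 1.0 kcal/mol of each other are too close to call; otherwise the more negative one is named as the lower. The 4-fluorophenyl member's reaction energy in the gas phase amounts to 6.2 kcal/mol, the 4-nitrophenyl member's to 5.0 kcal/mol; the 4-nitrophenyl member's reaction energy is the lower of the two, by 1.2 kcal/mol. In a conductor-like polarizable continuum model of acetonitrile the 4-fluorophenyl member shows a reaction energy of 4.3 kcal/mol, the 4-nitrophenyl member one of 3.1 kcal/mol; the difference comes to 1.2 kcal/mol, and the lower value belongs to the 4-nitrophenyl member. The 4-nitrophenyl member's reaction energy less the 4-fluorophenyl member's equals the energy of an exchange on paper, in which the 4-nitrophenyl member's reaction runs forwards and the 4-fluorophenyl member's backwards. The shifts from the gas phase to the conductor-like model of acetonitrile are -1.9 kcal/mol (the 4-fluorophenyl member) and -1.9 kcal/mol (the 4-nitrophenyl member); the difference is -1.2 kcal/mol both times: unchanged to the tenth. From 178 reactions of this class 213 pairs were formed and counted: signs aside, the median is 1.1 kcal/mol for a reaction energy's shift and 0.1 kcal/mol for a difference's change, and 0.3 kcal/mol bounds the change in eight pairs out of ten; a lower member is named in the gas phase in 88 pairs; in the conductor-like model of acetonitrile that member stays lower in 82, gives way in none, and the call is too close in 6; this pair was itself counted. In the case of one more pair from this class, take the difference as it stands in the gas phase and use that value in the conductor-like model of acetonitrile: eight pairs out of ten stay within 0.3 kcal/mol; in 82 of the 88 ranked pairs the lower member stays the same; the 0.1 kcal/mol of a difference compares with 1.1 kcal/mol for a reaction energy on its own: at least double; the counts compare one setting with the other and give no verdict on the continuum model. The rule holds exactly here: the difference is the same to the tenth at both settings; and the 4-nitrophenyl member keeps the lower reaction energy from the gas phase to the conductor-like model of acetonitrile.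

How often such an estimate holds was counted on some computed cases of the class; for further cases it may hold less often.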